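Which bonds change in the step `N#CC[N:2]=[N+:6]=[N-:4].C[C:9]#[C:7]C=O>>C[c:9]1[n:2](CC#N)[n:6][n:4][c:7]1C=O`, and how far does its barrier differ between the settings of the calculation?

The ring of atoms in which the bonds change has five members at the saddle point: N2, N6 and N4 from the azide, C7 and C9 from the alkyne. The azide `N#CC[N:2]=[N+:6]=[N-:4]` brings a chain of three nitrogens. N2 carries the cyanomethyl group, N6 in the middle of the chain bears the formal positive charge, and N4 at its end bears the formal negative charge. The alkyne `C[C:9]#[C:7]C=O` brings two carbons joined by a triple bond: C9 carries the methyl group and C7 the formyl group.

The drawn product `C[c:9]1[c:7](C=O)[n:4][n:6][n:2]1CC#N` gives the pairing of the ends. N2 is joined to C9 and N4 to C7, so the two ends of the azide chain close onto the two ends of the triple bond. Two bonds form, N2-C9 and N4-C7, in the same step. N2-N6, a double bond in the azide as drawn, drops to a single bond in the product as drawn. C9-C7 drops to a double bond. The product is a triazole, a ring of five atoms with three nitrogens and two carbons. The formal charges on N6 and N4 are gone in the product as drawn, which carries none. The substituted nitrogen N2 now stands beside the methyl-bearing carbon C9, and N4 beside the formyl-bearing carbon C7. The other pairing of the ends leads to a different isomer, and that isomer lies outside this question. The cyano group and the carbon-oxygen double bond of the formyl group pass through the step unchanged as drawn.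

What remains is the height of the barrier to closing this ring.

Energies are electronic, at B3LYP-D3(BJ)/def2-SVP; the barrier is counted from the complex of the two partners; each number in a solvent rests on single points at the gas-phase geometries and is set against the gas phase; 0.5 kcal/mol or less counts as about the same.

The calculation gives this step a barrier of 18.2 kcal/mol in the gas phase.

With the conductor-like model, acetonitrile raises the barrier by 0.3 kcal/mol; toluene raises it by 0.3 kcal/mol: both count as about the same as in the gas phase.

With SMD, acetonitrile raises the barrier by 0.1 kcal/mol; toluene raises it by 0.1 kcal/mol: both count as about the same as in the gas phase.

Which of the two continuum models is used, the conductor-like one or SMD, moves the barrier by no more than 0.5 kcal/mol for either solvent.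

The charges are IAO charges.

The labelled atoms are, as drawn, N2, N6 and N4 of the azide and C7 and C9 of the alkyne; at them N2-C9 and N4-C7 form, N2-N6 drops to a single bond and C9-C7 drops to a double bond.

The labelled atoms bear 0.22 e less charge, whatever its sign, at the transition state than at the reactant end of the path.

Of every 100 steps computed alike whose labelled atoms bear over 0.10 e less charge, signs aside, at the transition state, acetonitrile in the conductor-like model lowers the barrier in 31, leaves it about the same in 36 and raises it in 33: this step is one of the 36 with about the same barrier; in SMD acetonitrile leaves this step's barrier about the same.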